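Question: for the step `Cc1ncc[c:5](=[O:7])[nH:2]1.[OH2:6]>>Cc1ncc[c:5]([OH:7])[n:2]1.[OH2:6]`, in which partner A is `Cc1ncc[c:5](=[O:7])[nH:2]1`, which bears H2, N2, C5 and O7, and partner B is `[OH2:6]`, which bears H6 and O6, which bonds change, what does the transition state look like, and how high is the barrier?

Among the frontier orbitals, partner A has the HOMO of partner A at -7.0 eV at B3LYP-D3(BJ)/ma-def2-SVP (with p functions on hydrogen) and the LUMO of partner A at -1.7 eV at B3LYP-D3(BJ)/ma-def2-SVP (with p functions on hydrogen). Partner B has the HOMO of partner B at -8.8 eV at B3LYP-D3(BJ)/ma-def2-SVP (with p functions on hydrogen) and the LUMO of partner B at 1.2 eV at B3LYP-D3(BJ)/ma-def2-SVP (with p functions on hydrogen). Between the two pairings, the gap from the HOMO of partner A to the LUMO of partner B at B3LYP-D3(BJ)/ma-def2-SVP (with p functions on hydrogen), 8.2 eV, is larger than the gap from the HOMO of partner B to the LUMO of partner A at B3LYP-D3(BJ)/ma-def2-SVP (with p functions on hydrogen), 7.2 eV. Which partner gives up electrons on the way?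

The step drawn here, read from left to right, is a tautomerisation by a 1,3-proton shift over one relay molecule.

Partner A is a six-membered ring with two nitrogen atoms and a methyl group on the carbon between them. N2 bears H2, and C5, bonded to N2, carries O7 as a carbonyl oxygen. Two bonds form, H2-O6 and O7-H6, and two break, H2-N2 and O6-H6. C5-O7 drops to a single bond. Partner B takes up the former H2 on O6 and hands H6 to O7. Do both protons move in one passage over the path, and how far has each bond come at the saddle point?

The optimised saddle point has a single imaginary frequency of 1424i cm-1, and it shows lengths of 1.16 Å for H2-O6 and 1.29 Å for O7-H6 and 1.37 Å for H2-N2 and 1.16 Å for O6-H6 at the transition state. The path runs in one stage. The bond orders are of Wiberg's kind, in the IAO basis and the charges are IAO charges. Around H2 the calculation finds H2-O6 with a bond order of 0.48 at the transition state and H2-N2 with a bond order of 0.40. Around H6 stand O7-H6 with a bond order of 0.38 and O6-H6 with a bond order of 0.49. In terms of progress, H2-O6 is further along than O7-H6 at the transition state, and H2-N2 is further along than O6-H6 at the transition state. For the transfer of H6, along the path O7-H6 and O6-H6 change together. On average the four forming and breaking bonds stand at 52% of their change in bond order at the transition state, and this is a central transition state. As for the electrons, partner B has given up 0.08 e of charge at the transition state and partner A has taken up 0.08 e of charge at the transition state.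

How high is the barrier? The setting, unless another is named: free energy (harmonic, 1 M), B3LYP-D3(BJ)/ma-def2-SVP (with p functions on hydrogen), a conductor-like polarizable continuum model of water, with a barrier measured from the separated molecules; the geometries were optimised in that medium too. The calculation gives a barrier that comes to 16.1 kcal/mol above the separated molecules, in free energy (harmonic, 1 M) at B3LYP-D3(BJ)/ma-def2-SVP (with p functions on hydrogen) in a conductor-like polarizable continuum model of water. What does it cost to bend each partner into shape? Here the electronic distortion energy of partner B at B3LYP-D3(BJ)/ma-def2-SVP (with p functions on hydrogen) in a conductor-like polarizable continuum model of water, 15.5 kcal/mol, is smaller than that of partner A, 37.7 kcal/mol. Where does the step end? It closes with a 7.6 kcal/mol reaction energy between the separate, relaxed molecules of the two sides, in free energy (harmonic, 1 M) at B3LYP-D3(BJ)/ma-def2-SVP (with p functions on hydrogen) in a conductor-like polarizable continuum model of water.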